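You ask: how can the carbonyl of fluoroacetaldehyde add across the bromofuran, and what barrier does each way of adding have?

Let us begin with the drawings. The furan is `Br[c:9]1o[cH:1][cH:3][cH:7]1` and the aldehyde is `FC[CH:8]=[O:5]`. In the five-membered ring, C9 carries the bromine and sits next to the ring oxygen. C1, on the other side of that oxygen, carries a hydrogen. C7 is the neighbour of C9, and C3 is the neighbour of C1. On the aldehyde, C8 is the carbonyl carbon, bearing the fluoromethyl group and a hydrogen, and O5 is the carbonyl oxygen.

The carbonyl has to bridge C9 and C1, and it can do that in two ways. In the ortho pairing, C9-C8 forms and C1-O5 forms, as in `Br[c:9]1o[cH:1][cH:3][cH:7]1.FC[CH:8]=[O:5]>>FC[C@H:8]1[C@:9]2(Br)O[C@@H:1]([CH:3]=[CH:7]2)[O:5]1`. In the meta pairing, C1-C8 forms and C9-O5 forms, as in `Br[c:9]1o[cH:1][cH:3][cH:7]1.FC[CH:8]=[O:5]>>FC[C@@H:8]1[C@H:1]2O[C@:9](Br)([CH:7]=[CH:3]2)[O:5]1`. In both pairings C3-C7 rises to a double bond and C8-O5 drops to a single bond. Each pairing comes in an endo and an exo form, with the same bonds made. The four paths are endo ortho, endo meta, exo ortho and exo meta.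

What would one expect from the structures? The forecaster reasoned that the lone pairs of the bromine would push electron density through the ring toward C1. It expected that C1 would be the most nucleophilic site and would pair with the electrophilic C8. It argued that O5 would then close onto C9 and keep the fluoromethyl group away from the bromine. The forecaster thought that a C9 carrying bromine and two oxygens would already be stabilized at the transition state. The forecaster judged that both ortho paths should sit clearly above the meta paths. On endo against exo, the forecaster reasoned that the fluoromethyl group would bring nothing unsaturated to overlap with the diene. It expected that exo would lie below endo within each pairing, with a gap that should be smaller than the gap between pairings. The forecaster expected that the barriers would rise from exo meta through endo meta and exo ortho to endo ortho.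

Unless the sentence names something else, read every energy as electronic energy at ωB97M-V/def2-TZVP on geometries from B3LYP-D3(BJ)/def2-SVP in the gas phase and every barrier as measured from the separated molecules. The blind forecast that the barriers would rise in the order the exo meta path, the endo meta path, the exo ortho path and the endo ortho path does not hold: in rising order of the barrier in electronic energy above the separated molecules at ωB97M-V/def2-TZVP//B3LYP-D3(BJ)/def2-SVP in the gas phase: the endo meta path, 20.7 kcal/mol, and the exo meta path, 20.7 kcal/mol, and the endo ortho path, 21.5 kcal/mol, about the same; the exo ortho path, 23.2 kcal/mol.

Now follow the paths to their saddle points. At each transition state the reacting atoms form a ring of six atoms. Bond orders are Wiberg bond orders in the IAO basis, at B3LYP-D3(BJ)/def2-SVP.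

Start with the ortho pairing, where the endo form shows 1.90 Å for C9-C8 and 1.98 Å for C1-O5 at the transition state of the endo ortho path, and the two forming bonds have made 51% of their change in bond order on average. Its exo partner has 1.93 Å for C9-C8 and 1.99 Å for C1-O5 at the transition state of the exo ortho path, and the two forming bonds have made 50% of their change in bond order on average.

Turning to the meta pairing, the endo form has 1.83 Å for C1-C8 and 2.04 Å for C9-O5 at the transition state of the endo meta path. C1-C8 is further along than C9-O5 at the transition state of the endo meta path, and the two forming bonds have made 51% of their change in bond order on average at the transition state of the endo meta path. Its exo partner has 1.83 Å for C1-C8 and 2.06 Å for C9-O5 at the transition state of the exo meta path. At the transition state of the exo meta path, C9-O5 is less advanced than C1-C8, and the two forming bonds have made 50% of their change in bond order on average at the transition state of the exo meta path. As for the place of the saddle point along the path, the transition state is central in all four paths.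

Now the products. Product `FC[C@@H]1O[C@@H]2C=C[C@@]1(Br)O2` comes with a reaction energy on the endo ortho path of -2.1 kcal/mol in electronic energy between the separate, relaxed molecules of the two sides at ωB97M-V/def2-TZVP//B3LYP-D3(BJ)/def2-SVP in the gas phase. Product `FC[C@H]1O[C@@]2(Br)C=C[C@@H]1O2` has a reaction energy on the endo meta path of -2.2 kcal/mol in electronic energy between the separate, relaxed molecules of the two sides at ωB97M-V/def2-TZVP//B3LYP-D3(BJ)/def2-SVP in the gas phase. Product `FC[C@@H]1O[C@H]2C=C[C@]1(Br)O2` shows a reaction energy on the exo ortho path of -2.6 kcal/mol in electronic energy between the separate, relaxed molecules of the two sides at ωB97M-V/def2-TZVP//B3LYP-D3(BJ)/def2-SVP in the gas phase. Product `FC[C@@H]1O[C@@]2(Br)C=C[C@@H]1O2` comes to a reaction energy on the exo meta path of -3.5 kcal/mol in electronic energy between the separate, relaxed molecules of the two sides at ωB97M-V/def2-TZVP//B3LYP-D3(BJ)/def2-SVP in the gas phase.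

Back to the barriers, and to the two meta paths first. In the calculation, the barrier in electronic energy above the separated molecules at ωB97M-V/def2-TZVP//B3LYP-D3(BJ)/def2-SVP in the gas phase of the exo meta path and that of the endo meta path lie 0.0 kcal/mol apart, which counts as about the same. The exo meta path and the endo meta path lie too close to name a winner. Beside the endo ortho path, the barrier in electronic energy above the separated molecules at ωB97M-V/def2-TZVP//B3LYP-D3(BJ)/def2-SVP in the gas phase of the exo meta path and that of the endo ortho path lie 0.8 kcal/mol apart, which counts as about the same. Beside the exo ortho path, the barrier in electronic energy above the separated molecules at ωB97M-V/def2-TZVP//B3LYP-D3(BJ)/def2-SVP in the gas phase of the exo meta path lies 2.5 kcal/mol below that of the exo ortho path. The calculation shows, across the four paths, a range of 2.5 kcal/mol between the lowest and the highest value of the barrier in electronic energy above the separated molecules at ωB97M-V/def2-TZVP//B3LYP-D3(BJ)/def2-SVP in the gas phase in the series.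

One further question concerns the balance between the two forming bonds at each saddle point. In rising order of the synchronicity at the transition state: the exo meta path, 0.72, and the endo meta path, 0.73, about the same; the endo ortho path, 0.82, and the exo ortho path, 0.82, about the same.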